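The groups around the reacting atoms stand in the drawing: `COC(=O)[C:2]([C:9](CC#N)=[CH2:8])=[N+:3]=[N-:4]>>COC(=O)[C:2]1=[C:9](CC#N)[CH2:8][N:4]=[N:3]1`. As drawn, from left to right, this step is a 1,5-electrocyclisation of a vinyldiazo compound to a 3H-pyrazole. The starting molecule, `[CH2:8]=[C:9](CC#N)[C:2](=[N+:3]=[N-:4])C(=O)OC`, is a methyl ester whose carbon C2 bears the diazo unit, N3 and N4, with N4 at its open end. C2 also bears the alkene carbon C9. C9 carries a cyanomethyl group, a methylene linked to a cyano group, and its double bond runs to C8, a methylene end with two hydrogens. N4 and C8 are the two ends of this five-atom chain, and a new bond C8-N4 forms between them. That closes a five-membered ring of C2, C9, C8, N4 and N3. C8-C9 and C2-N3 drop to single bonds, and C9-C2 rises to a double bond. N3 carries a positive formal charge and N4 a negative one in the diazo unit; both are neutral in the product, `COC(=O)[C:2]1=[C:9](CC#N)[CH2:8][N:4]=[N:3]1`, where C8 now bears N4 as a ring methylene. On geometries from B3LYP-D3(BJ)/def2-SVP throughout: electronic energies in the gas phase, with barriers from the reactant at its lowest located minimum. This step's barrier reads 32.0 kcal/mol at M06-2X/def2-TZVP and 28.6 kcal/mol at ωB97M-V/def2-TZVP, a move by -3.4 kcal/mol. Its class, 65 steps computed alike, has a median of -3.4 kcal/mol for that change, with eight of ten from -3.8 kcal/mol to -3.0 kcal/mol: this step lies inside that span. The barrier at M06-2X/def2-TZVP with the class's median added came within 0.4 kcal/mol of the barrier at ωB97M-V/def2-TZVP in eight of ten or more of these steps: allow for as much on a next step of the class. Left as it stands, this step's 32.0 kcal/mol at M06-2X/def2-TZVP lies 3.4 kcal/mol from its barrier at ωB97M-V/def2-TZVP; the class's median added gives a sum of 28.6 kcal/mol, 0.0 kcal/mol away: within the allowance. This step is one of the 65 steps counted.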